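Look at the groups on the reacting atoms in the reaction as drawn: `C1CC1[NH+:3](C1CC1)[BH3-:9].[CH2:7]=[O:1]>>C1CC1[N:3](C1CC1)[BH2:9].[CH3:7][OH:1]`. As drawn, from left to right, this step is a transfer of two hydrogens from an amine borane to a carbonyl group. What sits on N3? You find two cyclopropyl groups, each a ring of three carbons bound to the nitrogen through one ring carbon, along with H3 and the boron B9. N3 bears a formal positive charge. And what sits on B9? You find three hydrogens, H9 among them, and N3, and B9 bears the formal negative charge. The molecule on the left is therefore neutral overall, with its two opposite formal charges on neighbouring atoms.

Now the partner, formaldehyde. C7 carries two hydrogens of its own and a double bond to O1, and neither atom bears a formal charge. Which atoms take part in the change? There are six of them: N3, B9, H3, H9, C7 and O1.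

Where does each hydrogen go? H3 starts on the nitrogen: H3-N3 breaks and H3-O1 forms, so this hydrogen ends up on the oxygen. H9 starts on the boron: B9-H9 breaks and H9-C7 forms, so this hydrogen ends up on the carbon. C7-O1 drops to a single bond. And the cyclopropyl groups? Both rings stand unchanged on the two sides of the arrow.

What is new on the right? In methanol, C7 bears the former H9 as its third hydrogen and O1 bears the former H3. In the aminoborane, N3 bears its two cyclopropyl groups and B9, while B9 bears two hydrogens and N3, and both formal charges are gone.

The geometries come from B3LYP-D3(BJ)/def2-SVP; the barriers, electronic energies in the gas phase, count from the complex of the two partners. A complex of the two molecules lies 9.8 kcal/mol below them at M06-2X/def2-TZVP, and the saddle point 1.8 kcal/mol below them: counted from the separated molecules the barrier would be negative, so the barriers here count from the complex. +2.3 kcal/mol: by so much this step's barrier moves from M06-2X/def2-TZVP, 8.0 kcal/mol, to ωB97M-V/def2-TZVP, 10.3 kcal/mol. For that change the class's median is +2.3 kcal/mol over 155 steps computed alike; eight of ten lie between +1.7 kcal/mol and +2.9 kcal/mol; this step lies inside that span. A next step of this class computed alike: its barrier at M06-2X/def2-TZVP plus the class's median, give or take 0.6 kcal/mol, is what to expect at ωB97M-V/def2-TZVP: it held in eight of ten or more of these steps. For this step too the sum came within the allowance: 10.3 kcal/mol, 0.0 kcal/mol from its barrier at ωB97M-V/def2-TZVP; without the median added the miss is 2.3 kcal/mol; this step is itself among the 155 steps counted.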